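Two bonds have to be made in `O=[C:1]=[CH:8]Cl.CC(C)[C:4](C)=[C:6]=O>>CC(C)[C@@:4]1(C)[C:1](=O)[C@H:8](Cl)[C:6]1=O`, C8-C6 and C1-C4; what has to be broken is one link each of two double bonds, C8-C1 and C4-C6, each of which drops to a single bond. The step drawn here, read from left to right, is a [2+2] cycloaddition of two ketenes to a cyclobutane-1,3-dione. One partner, `O=[C:1]=[CH:8]Cl`, is chloroketene. Its carbon C1 is the central ketene carbon, doubly bonded to oxygen on one side and to C8 on the other, and C8 carries one hydrogen and one chlorine. The other partner, `C[C:4](=[C:6]=O)C(C)C`, is a disubstituted ketene. Its central carbon is C6, doubly bonded to oxygen and to C4, and C4 carries a methyl group and an isopropyl group and bears no hydrogen. Each new bond joins the central carbon of one ketene to the substituted end carbon of the other. C8-C6 links the carbon with the chlorine to the central carbon of the disubstituted partner, and C1-C4 links the central carbon of chloroketene to the carbon with the methyl and isopropyl groups. Both carbon-oxygen double bonds are drawn unchanged on the two sides of the reaction. The product, `CC(C)[C@:4]1(C)[C:6](=O)[C@@H:8](Cl)[C:1]1=O`, has a new four-membered ring of carbon atoms in the sequence C4, C1, C8, C6, closed by the two new bonds. C1 and C6 stand opposite each other in this ring as its two carbonyl carbons. C8 keeps its hydrogen and chlorine, C4 keeps its methyl and isopropyl groups, and each of these two ring carbons is now a stereocentre with its configuration specified in the drawing.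

B3LYP-D3(BJ)/def2-SVP for energies, geometries and harmonic frequencies alike, ideal gases at 298.15 K and 1 atm each; in this class two molecules meet at the saddle point, and barriers count from the separated molecules. A Gibbs free energy of activation adds to the electronic barrier the changes in zero-point energy, thermal enthalpy and, times minus the temperature, entropy. 18.3 kcal/mol in electronic energy, 31.9 kcal/mol in free energy: a correction of +13.6 kcal/mol. Two molecules become one unit at the saddle point, so free motion turns into vibration: the entropy term alone comes to +13.4 kcal/mol. In the 99 reactions counted for this class the median correction is +13.8 kcal/mol, four in five from +12.9 kcal/mol to +14.7 kcal/mol; here it lies inside that range. For a further reaction of the class: its electronic barrier plus 13.8 kcal/mol, margin 0.9 kcal/mol: enough in at least four of five counted reactions. Here: 32.1 kcal/mol by the sum, 31.9 kcal/mol by the calculation: 0.2 kcal/mol apart, inside the margin.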